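The bonds to be made and broken are read from the labels of the reaction as drawn, `C1CC1[N+:7](=[CH2:9])[O-:4].CN(C)[C:6]#[C:3]C>>CN(C)[C:6]1=[C:3](C)[CH2:9][N:7](C2CC2)[O:4]1`. Two molecules stand on the left. In the first, N7 carries a cyclopropyl group, a formal positive charge and a double bond to the methylene carbon C9, while its neighbour O4 carries a formal negative charge. In the second, C6 and C3 share a triple bond; C6 bears the dimethylamino group and C3 a methyl group. Two new bonds are needed: C9-C3 forms between the methylene carbon and the methyl-bearing carbon, and O4-C6 forms between the oxygen and the amino-bearing carbon. No pair of bonded atoms comes apart in the drawing. C9-N7 drops to a single bond, and C3-C6 is drawn as a double bond on the right. The formal charges on N7 and O4 are gone there.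

The atoms O4, N7, C9, C3 and C6 make up a ring of five atoms in the product. The step drawn here, read from left to right, is a 1,3-dipolar cycloaddition of a nitrone to an alkyne.

At the saddle point, the reacting atoms form a ring of five atoms. That structure and the minima on both sides were optimised at B3LYP-D3(BJ)/def2-SVP in gas phase; B3LYP/def2-SVP and ωB97X-D/def2-SVP are single points on those structures. For the energies, the level is B3LYP-D3(BJ)/def2-SVP in the gas phase and the energies are given in electronic energy, unless something else is named; a barrier is counted from the complex of the two partners. What does each change of level do to the barrier of this step? And how high is the barrier at each level?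

Of the two single-point levels, B3LYP/def2-SVP comes first. From B3LYP-D3(BJ)/def2-SVP to B3LYP/def2-SVP//B3LYP-D3(BJ)/def2-SVP the barrier, counted from the complex of the two partners, moves by 1.0 kcal/mol, which counts as about the same; both barriers are in electronic energy in the gas phase. Then comes the second single-point level: from B3LYP-D3(BJ)/def2-SVP to ωB97X-D/def2-SVP//B3LYP-D3(BJ)/def2-SVP the barrier, counted from the complex of the two partners, rises by 2.8 kcal/mol; both barriers are in electronic energy in the gas phase. The barriers themselves are the next question. Level after level on the same structures (the saddle point and the minima on both sides, from B3LYP-D3(BJ)/def2-SVP), the barrier in electronic energy above the complex of the two partners in the gas phase reads 16.0 kcal/mol at B3LYP-D3(BJ)/def2-SVP, 17.0 kcal/mol at B3LYP/def2-SVP and 18.8 kcal/mol at ωB97X-D/def2-SVP.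

One question remains: how much energy separates the two ends of the path at each level? The geometry's own level comes first, with a reaction energy of -40.2 kcal/mol at B3LYP-D3(BJ)/def2-SVP in the gas phase, in electronic energy, between the minima at the two ends of the path. Next stands a reaction energy of -38.5 kcal/mol at B3LYP/def2-SVP//B3LYP-D3(BJ)/def2-SVP in the gas phase, in electronic energy, between the minima at the two ends of the path. The second single point closes the series with a reaction energy of -46.7 kcal/mol at ωB97X-D/def2-SVP//B3LYP-D3(BJ)/def2-SVP in the gas phase, in electronic energy, between the minima at the two ends of the path.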